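The ring in which the bonds change has five atoms at the saddle point of this reaction: `CC[C:2](C)=[N+:6]=[N-:1].O=[N+]([O-])[CH:7]=[CH2:5]>>CC[C@:2]1(C)[N:6]=[N:1][C@@H:7]([N+](=O)[O-])[CH2:5]1`. Three of them come from the diazo compound `CC[C:2](C)=[N+:6]=[N-:1]`: C2, the carbon that carries a methyl and an ethyl group; N6, the middle nitrogen with the formal plus charge; and N1, the outer nitrogen with the formal minus charge. The other two come from the nitroalkene `O=[N+]([O-])[CH:7]=[CH2:5]`: C7, the alkene carbon that carries the nitro group, and C5, the methylene end.

Read the partners end to end. The diazo unit has C2 at one end and N1 at the other, and the alkene has C5 and C7, so two pairings are open on the drawing. The product as drawn, `CC[C@:2]1(C)[N:6]=[N:1][C@@H:7]([N+](=O)[O-])[CH2:5]1`, tells us which pairing this is: C2 is joined to C5, and N1 is joined to C7. The nitro group therefore ends up on the ring carbon bonded to nitrogen, and the methylene carbon lies between C7 and C2.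

Two bonds form, C2-C5 and N1-C7. C2-N6 drops to a single bond, and C5-C7 drops to a single bond. N6 and N1 are drawn with a double bond on both sides of the arrow, and their formal charges are gone in the product. Every atom of both partners stays in the product, which is a five-membered ring of three carbons and two nitrogens. The methyl and ethyl groups stay on C2, and the nitro group stays on C7. Each of these two carbons now has four different groups on it, so the drawn product has two stereocentres. What I want from the calculation is the height of the barrier to this ring closure.

No structure was relaxed in a solvent: each number there rests on single points at the gas-phase geometries and is set against the gas phase; energies are electronic, at B3LYP-D3(BJ)/def2-SVP, the barrier counted from the complex of the two partners; 0.5 kcal/mol or less counts as about the same. The calculation finds a barrier of 5.8 kcal/mol in the gas phase. The conductor-like model lowers the barrier by 2.3 kcal/mol in acetonitrile and lowers it by 1.2 kcal/mol in toluene. SMD lowers the barrier by 1.9 kcal/mol in acetonitrile and lowers it by 0.8 kcal/mol in toluene. The conductor-like model and SMD lie within 0.5 kcal/mol of each other in the barrier, for each solvent. The charges are IAO charges. The labelled atoms are C2, N6 and N1 of the diazo compound and C5 and C7 of the nitroalkene: C2-C5 and N1-C7 form, while C2-N6 and C5-C7 each drop to a single bond, and N6-N1 is drawn double on both sides. The labelled atoms bear about as much charge, whatever its sign, at the transition state as at the reactant end of the path. Take 100 steps computed alike whose labelled atoms bear about as much charge, signs aside, at the transition state: acetonitrile in the conductor-like model lowers the barrier in 51 of them, leaves it about the same in 33 and raises it in 16; this step is among the 51 with the lower barrier; in SMD acetonitrile lowers this step's barrier.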